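Let us draw the two reactions on the board and read the groups off them: `[CH:8]#[N+:3][CH2-:6].N#CC[CH:5]=[CH2:1]>>N#CC[C@@H:5]1[CH2:6][N:3]=[CH:8][CH2:1]1` and `[CH:8]#[N+:3][CH2-:6].CC(=O)N(C)[CH:5]=[CH2:1]>>CC(=O)N(C)[C@@H:5]1[CH2:6][N:3]=[CH:8][CH2:1]1`. Both start from the same dipole, with a formal negative charge on its methylene carbon C6, a formal positive charge on N3, and C8 at its other end. Two new bonds form in the same step, C8-C1 and C6-C5. C1 is the unsubstituted methylene end of each alkene, and C5 carries the group we vary, on an atom that gains a bond. In the cyanomethyl member a methylene stands between C5 and the cyano group; in the acetyl(methyl)amino member the nitrogen of the group sits directly on C5. Each product holds a five-membered ring with one nitrogen.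

What should this change do? The forecaster reasoned that the dipole was a strong nucleophile that would seek an alkene with a low empty orbital. The forecaster expected the nitrogen lone pair of the acetyl(methyl)amino group to push electron density into the double bond. It reasoned that C6 would then have to attack C5, which it mistook for the electron-richest carbon; in this alkene that is the far carbon, C1. It expected that group to resist pyramidalisation at C5. The forecaster judged the cyanomethyl alkene to be an unactivated olefin whose cyano group should pull only mildly through the methylene. The forecaster concluded that the cyanomethyl member should have the lower barrier and that the gap should be dominated by the donor effect of the nitrogen.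

The setting, unless another is named: electronic energy, ωB97M-V/def2-TZVP//B3LYP-D3(BJ)/def2-SVP, the gas phase, with a barrier measured from the separated molecules. The blind forecast that the cyanomethyl member would have the lower barrier holds: the barrier in electronic energy above the separated molecules at ωB97M-V/def2-TZVP//B3LYP-D3(BJ)/def2-SVP in the gas phase for the cyanomethyl member, 5.9 kcal/mol, is lower than that for the acetyl(methyl)amino member, 10.9 kcal/mol. As for the size of the gap, the blind forecast of 3.0 kcal/mol for the gap by which the cyanomethyl member would lie below the other, both barriers taken in electronic energy above the separated molecules at ωB97M-V/def2-TZVP//B3LYP-D3(BJ)/def2-SVP in the gas phase, came out 2.0 kcal/mol too small, which counts as a hit. Written from one member to the other, the barrier in electronic energy above the separated molecules at ωB97M-V/def2-TZVP//B3LYP-D3(BJ)/def2-SVP in the gas phase of the acetyl(methyl)amino member lies 5.0 kcal/mol above that of the cyanomethyl member.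

Now we look at each transition state. The bond orders are of Wiberg's kind, in the IAO basis and the charges are IAO charges, at B3LYP-D3(BJ)/def2-SVP. The bond to ask about is C6-C5, with C8-C1 as its partner. For this pair, C8-C1 and C6-C5 are about equally far along at the transition state of the cyanomethyl member, and at the transition state of the acetyl(methyl)amino member, C8-C1 and C6-C5 are about equally far along. The transition state is early in both members. The two members are about the same in the share of its change in bond order that C8-C1 has made, the share of its change in bond order that C6-C5 has made, the charge on C8 and the charge on C6, all at the transition state.

What differs sits on the two alkene carbons. On C5, the atom that carries the group, the charge on C5 at the transition state of the cyanomethyl member, -0.18 e, is more negative than that at the transition state of the acetyl(methyl)amino member, -0.08 e. On C1, the charge on C1 at the transition state of the cyanomethyl member, -0.29 e, is more positive than that at the transition state of the acetyl(methyl)amino member, -0.33 e.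

With the ring closed in both products, the reaction energy in electronic energy between the separate, relaxed molecules of the two sides at ωB97M-V/def2-TZVP//B3LYP-D3(BJ)/def2-SVP in the gas phase for the cyanomethyl member, -76.9 kcal/mol, is lower than that for the acetyl(methyl)amino member, -71.5 kcal/mol. We end on a second pair of barriers: the barrier in electronic energy above the separated molecules at B3LYP-D3(BJ)/def2-SVP in the gas phase for the acetyl(methyl)amino member, 7.7 kcal/mol, is higher than that for the cyanomethyl member, 3.2 kcal/mol.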